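I start with the drawing: `COC(=O)[N-:5][N+:3](C)=[CH2:8].C[C:4]([N+](=O)[O-])=[CH2:6]>>COC(=O)[N:5]1[N:3](C)[CH2:8][CH2:6][C@:4]1(C)[N+](=O)[O-]`. C4 carries a methyl group and a nitro group. C6 is a bare methylene end, double-bonded to C4. C8 is a methylene end as well, double-bonded to N3. N3 bears a positive charge and a methyl group. N5 sits next to N3, bears a negative charge and carries a methoxycarbonyl group.

The step drawn here, read from left to right, is a 1,3-dipolar cycloaddition of an azomethine imine to an alkene.

Partner A is `[CH2:8]=[N+:3](C)[N-:5]C(=O)OC`, which bears N3, N5 and C8, and partner B is `[CH2:6]=[C:4](C)[N+](=O)[O-]`, which bears C4 and C6.

Now the bonds. I read them off the two sides of the arrow. C8-C6 forms. N5-C4 forms. C8-N3 drops to a single bond, and C6-C4 drops to a single bond. The product holds a five-membered ring. I commit to that list and move on.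

What should happen, going by the structures alone? The forecaster reasoned that the substituted carbon C4 would resist the approach of N5. It reasoned that C6 should be open and electrophilic. The forecaster thought the methoxycarbonyl group would dampen the nucleophilicity of N5. It judged that C8 would be the softer end of the dipole. The forecaster concluded that C8-C6 should be further along than N5-C4 at the transition state. It guessed a distance for each forming bond and expected N5-C4 to be the longer. The forecaster reasoned that a polarized dipole and an activated alkene should react readily. It guessed a value for the barrier from that.

I go to the saddle point. It has a single imaginary frequency of 310i cm-1. The optimised structure shows lengths of 2.16 Å for C8-C6 and 2.38 Å for N5-C4 at the transition state. The forecast of 2.15 Å for C8-C6 is 0.01 Å shorter than the calculated value and counts as a hit. The forecast of 2.45 Å for N5-C4 is 0.07 Å longer than the calculated value and counts as a hit. For scale, I set beside them the finished ring, with a C8-C6 distance of 1.54 Å at the product end of the path and an N5-C4 distance of 1.44 Å.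

How far has each bond come? The charges are IAO charges and the bond orders are of Wiberg's kind, in the IAO basis, at B3LYP-D3(BJ)/def2-SVP. I take the new bonds: the saddle point has C8-C6 with a bond order of 0.38 at the transition state and N5-C4 with a bond order of 0.21. C8-C6 has covered 37% of the way to its product bond order, and N5-C4 has covered 20% of the way to its product bond order. Along the path C8-C6 changes before N5-C4. The blind forecast that C8-C6 would be further along than N5-C4 at the transition state holds: at the transition state, N5-C4 is less advanced than C8-C6. The two old double bonds show C8-N3 with a bond order of 1.39 at the transition state and C6-C4 with a bond order of 1.52. So where on the path am I? The saddle point is early, and the path has a single stage.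

Which partner gives electrons? Partner A has given up 0.09 e of charge at the transition state, and partner B has taken up 0.09 e of charge at the transition state. I check the frontier orbitals next: the gap from the HOMO of partner B to the LUMO of partner A at B3LYP-D3(BJ)/def2-SVP, 6.4 eV, is larger than the gap from the HOMO of partner A to the LUMO of partner B at B3LYP-D3(BJ)/def2-SVP, 3.5 eV.

Now the energies. Energies are given in electronic energy at M06-2X/def2-TZVP//B3LYP-D3(BJ)/def2-SVP in the gas phase and a barrier is counted from the complex of the two partners, unless something else is named. This step's numbers are for its exo transition state. How high is the climb? The calculation gives a barrier of 11.0 kcal/mol above the complex of the two partners, in electronic energy at M06-2X/def2-TZVP//B3LYP-D3(BJ)/def2-SVP in the gas phase. The blind forecast of 11.0 kcal/mol for the barrier in electronic energy above the complex of the two partners at M06-2X/def2-TZVP//B3LYP-D3(BJ)/def2-SVP in the gas phase is exactly the calculated value and counts as a hit. What does it cost to bend each partner into shape? The electronic distortion energy of partner A at B3LYP-D3(BJ)/def2-SVP in the gas phase, 8.2 kcal/mol, and that of partner B, 7.9 kcal/mol, are about the same. Against that cost stands an electronic interaction energy of -20.7 kcal/mol between the two distorted partners at the transition state at B3LYP-D3(BJ)/def2-SVP in the gas phase.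

Where does the step end? It ends with a reaction energy that comes to -42.9 kcal/mol between the minima at the two ends of the path, in electronic energy at M06-2X/def2-TZVP//B3LYP-D3(BJ)/def2-SVP in the gas phase.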